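On the left of `CO[B:1](OC)[CH2:8]/[CH:2]=[CH:7]/c1ccc(Cl)cc1>>CO[B:1](OC)[C@@H:7](c1ccc(Cl)cc1)[CH:2]=[CH2:8]`, two methoxy groups and the methylene carbon C8 sit on the boron atom B1, and a para-chlorophenyl ring and one hydrogen sit on C7. As drawn, from left to right, this step is a 1,3-borotropic shift of an allylboron compound. The reactant is built on a chain of three carbons with boron at one end and the aryl ring at the other. C8 is joined to C2 by a single bond and C2 to C7 by a double bond, drawn trans, with C8 and the aryl ring on opposite sides of it. C2 carries one hydrogen. The product is an isomer of the reactant, with the same atoms in a different connection. On the product side, B1-C7 is a new bond and B1-C8 is gone. B1 has three neighbours on each side: two oxygens and C8 in the reactant, two oxygens and C7 in the product. The carbon chain changes its bonding as well: C8-C2 rises to a double bond and C2-C7 drops to a single bond. C8 thereby becomes the methylene end of a terminal vinyl group, whose inner carbon is C2. C7, a doubly bonded carbon in the reactant, is a saturated carbon in the product. Its four partners there are B1, the aryl ring, C2 and one hydrogen, all different, and the product is drawn as one configuration at this stereocentre. The reactant has no stereocentre. One set of geometries, optimised at B3LYP-D3(BJ)/def2-SVP, serves both levels; all energies are electronic energies in the gas phase; reaction energies are differences between the reactant and the product, each at its lowest located minimum. For this step the calculation gives a reaction energy of 9.0 kcal/mol at B3LYP/def2-SVP and of 5.8 kcal/mol at B3LYP-D3(BJ)/def2-SVP, a shift of -3.2 kcal/mol. Over 211 counted steps of this class, the shift has a median of -1.9 kcal/mol, eight of ten from -2.9 kcal/mol to -0.8 kcal/mol; this step is among those counted and lies under that span. With a further step of this class in hand, take 1.9 kcal/mol off its reaction energy at B3LYP/def2-SVP to estimate the one at B3LYP-D3(BJ)/def2-SVP, allowing 1.1 kcal/mol, as far as that span reaches from the median; such a margin covers the move from one level to the other and says nothing of the error left at the second. Applied to this step, the rule turns 9.0 kcal/mol into 7.1 kcal/mol (less 1.9 kcal/mol), against 5.8 kcal/mol at B3LYP-D3(BJ)/def2-SVP, a gap of 1.3 kcal/mol, outside the margin.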